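Two cyano groups and a para-chlorophenyl group sit next to the reacting atoms in the reaction `N#C[C:1]1=[C:9](C#N)[C@H:3]2[CH2:11][CH2:8][C@@H:5]1[CH:10]=[C:6]2c1ccc(Cl)cc1>>N#C[c:1]1[c:9](C#N)[cH:3][c:6](-c2ccc(Cl)cc2)[cH:10][cH:5]1.[CH2:11]=[CH2:8]`. As drawn, from left to right, this step is a retro-Diels-Alder loss of an alkene from a bicyclooctadiene to an arene. In the reactant, three two-carbon bridges join the bridgehead carbons C3 and C5, and each bridgehead carries one hydrogen. The first bridge consists of C9, attached to C3, and C1, attached to C5; these two carbons share a double bond, and each bears a cyano group. The second bridge consists of C6, attached to C3, and C10, attached to C5; these two carbons also share a double bond, with the chlorophenyl group on C6 and one hydrogen on C10. The third bridge is saturated: the methylene carbon C11 is attached to C3, and the methylene carbon C8 to C5. Two molecules stand on the product side. One is ethene, built from C11 and C8. The other is a biaryl, a chlorophenyl group joined to a dicyano-substituted benzene ring of six carbons. On that ring, the chlorophenyl group at C6 stands para to C1 and meta to C9. The bonds C3-C11 and C5-C8 break, and no new bond joins two atoms that were unconnected in the reactant. C8-C11 rises to a double bond. C3-C9, C3-C6, C1-C5 and C5-C10, single in the reactant, gain double-bond character in the arene ring, whereas C9-C1 and C10-C6, double in the reactant, lose double-bond character there. One set of geometries, optimised at B3LYP-D3(BJ)/def2-SVP, serves both levels; a reaction energy is the difference between the separate, relaxed molecules of the two sides; the comparison is of electronic energies in the gas phase. This step's reaction energy is 3.6 kcal/mol at M06-2X/def2-TZVP and 6.9 kcal/mol at ωB97M-V/def2-TZVP; the shift is +3.3 kcal/mol. For this class (149 counted steps), the median shift is +3.3 kcal/mol, with eight of ten between +2.9 kcal/mol and +3.8 kcal/mol; among those counted, this step lies inside that span. For a further step in this class, add 3.3 kcal/mol to its reaction energy at M06-2X/def2-TZVP to estimate the one at ωB97M-V/def2-TZVP, allowing 0.5 kcal/mol, that span's farthest reach from its median; such a margin covers the move from one level to the other and says nothing of the error left at the second. Worked on this step, 3.6 kcal/mol plus 3.3 kcal/mol makes 6.9 kcal/mol: the value at ωB97M-V/def2-TZVP, to the tenth.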